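In the drawing `CO/[C:1](=[N:9]\C)[N-:6][N+:8]#[C:7]C(F)F>>CO[c:1]1[n:9](C)[c:7](C(F)F)[n:8][n:6]1`, a methoxy group sits on C1, a methyl group on N9 and a difluoromethyl group on C7. The step drawn here, read from left to right, is a ring closure of an N-imidoyl nitrile imine to a 4H-1,2,4-triazole.

On the left stands an open chain, `C/[N:9]=[C:1](/[N-:6][N+:8]#[C:7]C(F)F)OC`. C1 has a double bond to N9 and a single bond to N6. N6 bears a formal negative charge and is bonded to N8, which bears a formal positive charge. N8 is joined to C7 by a triple bond. Along the chain from N9 to C7 lie C1, N6 and N8, and these two end atoms, N9 and C7, are the pair that meet. On the right stands `CO[c:1]1[n:6][n:8][c:7](C(F)F)[n:9]1C`, a neutral five-membered ring of three nitrogens and two carbons. The one new bond is C7-N9, and it closes the ring. No link between two atoms is gone. C1-N9 drops to a single bond, which leaves N9 with three bonds to carbon: to C1, to C7 and to its methyl group. N6-C1 rises to a double bond. C7-N8, triple on the left, is drawn double in the product. Both formal charges have disappeared from the drawing on the right.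

Each reaction energy is taken between the reactant and the product, each at its lowest located minimum; the energies are electronic, in the gas phase; one set of geometries, optimised at B3LYP-D3(BJ)/def2-SVP, serves both levels. From B3LYP-D3(BJ)/def2-SVP to ωB97M-V/def2-TZVP this step's reaction energy goes from -60.3 kcal/mol to -67.7 kcal/mol: the reaction energy shifts by -7.4 kcal/mol. For this class (65 counted steps), the shift has a median of -7.5 kcal/mol, eight of ten from -8.4 kcal/mol to -6.3 kcal/mol; this step is among those counted and lies inside that span. Given a further step of the class, the estimate of the reaction energy at ωB97M-V/def2-TZVP is the value at B3LYP-D3(BJ)/def2-SVP less 7.5 kcal/mol; 1.2 kcal/mol is the margin (how far that span reaches from its median); it is the shift's spread that the margin measures: how near either level comes to the true value is another matter. Worked on this step, -60.3 kcal/mol less 7.5 kcal/mol makes -67.8 kcal/mol, against -67.7 kcal/mol at ωB97M-V/def2-TZVP; the two values lie 0.1 kcal/mol apart, inside the margin; if the 7.5 kcal/mol is left out, the gap comes to 7.4 kcal/mol.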